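`CC(C)/[CH:6]=[S+:8]/[O-:4].C/[CH:9]=[CH:2]/C(F)(F)F>>CC(C)[C@H:6]1[S:8][O:4][C@H:9](C)[C@H:2]1C(F)(F)F`

`CC(C)/[CH:6]=[S+:8]/[O-:4].C/[CH:9]=[CH:2]/OC(F)(F)F>>CC(C)[C@@H:6]1[S:8][O:4][C@@H:9](C)[C@@H:2]1OC(F)(F)F`

As drawn, from left to right, either reaction is a 1,3-dipolar cycloaddition of a sulfine (a thiocarbonyl oxide) to an alkene.

What stays the same in both reactions is the sulfine, one and the same molecule on the left of both arrows: an isopropyl group on C6, C6 doubly bonded to S8, and O4 on S8, with a positive charge drawn on sulfur and a negative one on oxygen. The alkene partner shares its frame as well: C9 carries a methyl group, C2 carries the group that varies, and a double bond joins C9 and C2. Two bonds form in each reaction, C6-C2 and O4-C9, and no bond is drawn as breaking. C6-S8 drops to a single bond, and C2-C9 drops to a single bond. In the trifluoromethyl member, C2 carries a trifluoromethyl group, attached through its carbon. In the trifluoromethoxy member, C2 carries a trifluoromethoxy group, attached through an oxygen atom. That group is the one change, and it sits directly on C2, an atom of the new C6-C2 bond. Each product is a five-membered ring of C6, S8, O4, C9 and C2, with no formal charges, and it carries the isopropyl group on C6, the methyl group on C9 and the varied group on C2.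

Each structure is the one optimised at B3LYP-D3(BJ)/def2-SVP, whatever the level of its energy; for either member a barrier is the height above the separated molecules; the kind of energy and the medium stay the same throughout: electronic energy, in the gas phase; two barriers that lie 1.0 kcal/mol or less apart count as too close to call. At B3LYP-D3(BJ)/def2-SVP the calculation gives 5.5 kcal/mol for the trifluoromethyl member and 7.8 kcal/mol for the trifluoromethoxy member; the gap is 2.3 kcal/mol, and the lower barrier is the trifluoromethyl member's. At ωB97M-V/def2-TZVP, the trifluoromethyl member has a barrier of 17.9 kcal/mol and the trifluoromethoxy member one of 19.4 kcal/mol; the trifluoromethyl member's is the lower by 1.5 kcal/mol. From B3LYP-D3(BJ)/def2-SVP to ωB97M-V/def2-TZVP the trifluoromethyl member's barrier moves by +12.4 kcal/mol and the trifluoromethoxy member's by +11.6 kcal/mol; the trifluoromethoxy member's barrier less the trifluoromethyl member's makes a gap of +2.3 kcal/mol before the change and of +1.5 kcal/mol after, a move of 0.8 kcal/mol. With 436 pairs of 356 reactions of this class counted, the same change of level moves a barrier by 11.6 kcal/mol in the median and a pair's gap by 0.7 kcal/mol, sizes without sign; eight of ten gaps move by 1.1 kcal/mol or less; 297 of the pairs have a gap that is called at B3LYP-D3(BJ)/def2-SVP: at ωB97M-V/def2-TZVP the order is kept in 249 of these, turned round in none and too close to call in 48; this pair is among those counted. Turning to a further pair of the class, carry the gap over from B3LYP-D3(BJ)/def2-SVP to ωB97M-V/def2-TZVP unchanged and allow 1.1 kcal/mol, which covers eight cases of ten; a barrier by itself moves by 11.6 kcal/mol in the median, at least twice as far as a gap (0.7 kcal/mol); how true either level is lies outside these numbers. Worked on this pair: a move of 0.8 kcal/mol, within the 1.1 kcal/mol that eight of ten keep; and the order stands: the lower barrier is the trifluoromethyl member's at B3LYP-D3(BJ)/def2-SVP and at ωB97M-V/def2-TZVP.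

How often such an estimate holds was counted on some computed cases of the class; for further cases it may hold less often.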